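`Fc1cccc(-c2ccccc2[C:10]2=[CH:7][C:3](=[O:6])[C:1](=[O:8])[O:2]2)c1>>Fc1cccc(-c2ccccc2[C:10]([CH:7]=[C:3]=[O:6])=[O:2])c1.[C-:1]#[O+:8]`

`CC(C)c1ccccc1[C:10]1=[CH:7][C:3](=[O:6])[C:1](=[O:8])[O:2]1>>CC(C)c1ccccc1[C:10]([CH:7]=[C:3]=[O:6])=[O:2].[C-:1]#[O+:8]`

The two reactions drawn here belong to one class: read from left to right, each is a loss of carbon monoxide from a furan-2,3-dione to an alpha-oxoketene.

The 3-fluorophenyl member and the isopropyl member differ in one group: the benzene ring on C10 carries, on the ring carbon next to the one bonded to C10, a 3-fluorophenyl group in the 3-fluorophenyl member and an isopropyl group in the isopropyl member. Each reactant contains a five-membered ring made up of C10, C7, C3, C1 and O2. O2 is the ring oxygen, C1 and C3 are adjacent carbonyl carbons bearing O8 and O6, and C7 carries one hydrogen and a double bond to C10. The bond changes are the same in both members. Two bonds break, O2-C1 and C1-C3, and no new bond forms. The ring opens, C1-O8 rises to a triple bond, and C1 departs with O8 as carbon monoxide. In the chain left behind, O2-C10 rises to a double bond, C7-C10 drops to a single bond, and C3-C7 rises to a double bond. C10 is now a ketone carbon, and C3, still bonded to O6, is the carbonyl carbon of a ketene. The varied group sits further off: it stands on no reacting atom or neighbour of one, and two ring carbons lie between it and C10. Each member gives carbon monoxide and an alpha-oxoketene that retains the substituted benzene ring on C10.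

The energies in both media rest on the geometries optimised in the gas phase; either member's barrier starts from the reactant at its lowest located minimum; a gap is called only where it is larger than 1.0 kcal/mol; all barriers here are electronic energies from one level, B3LYP-D3(BJ)/def2-SVP.

In the gas phase the barrier is 29.3 kcal/mol for the 3-fluorophenyl member and 28.0 kcal/mol for the isopropyl member: the two lie 1.3 kcal/mol apart, and the isopropyl member has the lower barrier.

The 3-fluorophenyl member comes to a barrier of 31.7 kcal/mol in a conductor-like polarizable continuum model of acetonitrile, the isopropyl member to one of 31.6 kcal/mol, a gap of 0.1 kcal/mol: too close to call.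

The barriers move by +2.4 kcal/mol for the 3-fluorophenyl member and by +3.6 kcal/mol for the isopropyl member between the gas phase and the conductor-like model of acetonitrile; taken as the isopropyl member's barrier less the 3-fluorophenyl member's, the gap is -1.3 kcal/mol in the gas phase and -0.1 kcal/mol in the conductor-like model of acetonitrile, a move of 1.2 kcal/mol.

Among 345 counted pairs that 238 reactions of the class form, the median size of a barrier's move is 3.0 kcal/mol, that of a gap's move 0.4 kcal/mol; 0.9 kcal/mol or less is the move of eight gaps in ten; where the gap is called in the gas phase, in 196 pairs, the order holds in the conductor-like model of acetonitrile in 183, turns in none and is too close to call in 13; the count takes in this pair too.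

As for a further pair of this class, the gap in the gas phase stands for the gap in the conductor-like model of acetonitrile, give or take 0.9 kcal/mol in eight cases of ten; a barrier by itself moves by 3.0 kcal/mol in the median, at least twice as far as a gap (0.4 kcal/mol); none of these numbers says how accurate the continuum model is.

With 1.2 kcal/mol, the move of this pair's gap lies beyond the allowance of 0.9 kcal/mol; and the order that is called in the gas phase cannot be called in the conductor-like model of acetonitrile.

How often such an estimate holds was counted on some computed cases of the class; for further cases it may hold less often.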